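`CC(=O)[C:5]#[N+:8][N-:4]C.C[C:2](CO)=[CH2:3]`

The structures as drawn put an acetyl group on C5 and a methyl group on N4, while C2 carries a methyl and a hydroxymethyl group and C3 is a bare methylene end: `CC(=O)[C:5]#[N+:8][N-:4]C.C[C:2](CO)=[CH2:3]>>CC(=O)[C:5]1=[N:8][N:4](C)[CH2:3][C@@:2]1(C)CO`. The step drawn here, read from left to right, is a 1,3-dipolar cycloaddition of a nitrile imine to an alkene. Partner A is `C[N-:4][N+:8]#[C:5]C(C)=O`, which bears N4, C5 and N8, and partner B is `[CH2:3]=[C:2](C)CO`, which bears C2 and C3. Two bonds form, C5-C2 and N4-C3. C2-C3 drops to a single bond, and C5-N8, drawn as a triple bond in partner A, is drawn as a double bond in the product. The product ring holds five atoms, C5, N8, N4, C3 and C2. C2 becomes a quaternary centre, and the acetyl group stays on C5 in the ring. The bond orders are of Wiberg's kind, in the IAO basis and the charges are IAO charges, at B3LYP-D3(BJ)/def2-SVP.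

The forecaster reasoned that the acetyl group would lower the empty orbitals of partner A. It reasoned that the two alkyl groups on C2 would push electron density into the alkene, and that the filled alkene orbital would meet the empty orbital of partner A. The forecaster argued that the filled orbital would be largest on C3 and that the empty orbital would be largest on C5. The forecaster concluded that joining C5 to C2 would work against this orbital match. A crowded quaternary centre at C2 should add to the cost, so the barrier should stand above that of the opposite pairing. The groups on C2 should also hold C5 back, while N4 should reach the open methylene end more easily. N4-C3 was therefore expected to be shorter and further along than C5-C2 at the transition state.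

At the transition state the reacting atoms form a ring of five atoms. The optimised structure has C5-C2 at 2.43 Å and N4-C3 at 2.39 Å at the transition state. The forecast of 2.32 Å for C5-C2 is 0.11 Å shorter than the calculated value and counts as a hit. The forecast of 2.28 Å for N4-C3 is 0.11 Å shorter than the calculated value and counts as a hit. The product end of the path has C5-C2 at 1.53 Å at the product end of the path and N4-C3 at 1.47 Å.

How far has each new bond come? The bond order of C5-C2 at the transition state, 0.22, and that of N4-C3, 0.20, are about the same. C5-C2 stands at 23% of its change in bond order at the transition state, and N4-C3 stands at 21% of its change in bond order. Of the bonds already present in the partners, the structure has a C5-N8 bond order of 1.94 and a C2-C3 bond order of 1.66. Now the relation between the two new bonds. The blind forecast that N4-C3 would be further along than C5-C2 at the transition state stays open: the calculation does not settle it. The saddle point has a single imaginary frequency of 298i cm-1. C5-C2 makes up 61% of the stretching of the two forming bonds in the imaginary mode, and N4-C3 makes up 39% of the stretching of the two forming bonds in the imaginary mode.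

Where between the two ends does this structure lie? The transition state is early. The path runs in one stage.

How high is the climb to this point? What follows is electronic energy with zero-point energy at ωB97X-D/def2-TZVP on geometries from B3LYP-D3(BJ)/def2-SVP in the gas phase, with each barrier counted from the separated molecules, wherever nothing else is named. The calculation gives a 9.5 kcal/mol barrier in electronic energy with zero-point energy above the separated molecules at ωB97X-D/def2-TZVP//B3LYP-D3(BJ)/def2-SVP in the gas phase. The blind forecast of 12.5 kcal/mol for the barrier in electronic energy with zero-point energy above the separated molecules at ωB97X-D/def2-TZVP//B3LYP-D3(BJ)/def2-SVP in the gas phase lies 3.0 kcal/mol over the calculated value. The step ends in the ring product, with a reaction energy of -67.2 kcal/mol in electronic energy with zero-point energy between the separate, relaxed molecules of the two sides at ωB97X-D/def2-TZVP//B3LYP-D3(BJ)/def2-SVP in the gas phase.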